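Which bonds have to be made and broken in `CO[C:7](C)=[CH2:1].[H]/N=[CH:2]/[NH2:3]>>[H]/N=[CH:2]/[CH2:1][C:7](C)(OC)[NH2:3]`, and what barrier does that step have?

What changes in this step is this: a carbon-carbon bond forms, a carbon-nitrogen bond forms, a carbon-nitrogen bond breaks and a carbon-carbon double bond becomes a single bond; the class of this step holds steps that start from two molecules, taken from a public data set and computed anew, that share one pattern of such changes with it. Of a structure only the changing bonds, and which of them have an atom in common, decide on membership; 10 non-hydrogen atoms is the largest member's size.

By label, C1-C2 forms, C7-N3 forms, N3-C2 breaks and C7-C1 drops to a single bond. Take the two molecules in turn. One is an alkene with a terminal methylene, C1, doubly bonded to C7, and C7 carries a methyl group and a methoxy group joined through its oxygen. The other molecule has a single carbon, C2, which carries one hydrogen, a double bond to an imine nitrogen that bears a hydrogen of its own, and a single bond to the amino nitrogen N3. Four atoms take part in the changes, two from each molecule: C1 and C7 from the alkene, C2 and N3 from its partner. At the saddle point these reacting atoms form a ring of four atoms, in which C1 is linked to C2, C2 to N3, N3 to C7 and C7 to C1. The product is one open chain: C7 now bears N3 as an amino group beside its methyl group, its methoxy group and C1, C1 is a methylene link to C2, and C2 bears C1 in place of N3, next to its hydrogen and its imine nitrogen.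

One level throughout, B3LYP-D3(BJ)/def2-SVP, geometries and harmonic frequencies included; 298.15 K, ideal gases at 1 atm each; in this class two molecules meet at the saddle point; each barrier is taken from the separated molecules. To reach a free energy of activation the electronic barrier is corrected for zero-point energy, for thermal enthalpy and, through minus the temperature times its change, for entropy. This step's barrier is 56.0 kcal/mol in electronic energy and 68.9 kcal/mol in free energy: a correction of +12.9 kcal/mol. By itself the entropy term is +13.2 kcal/mol: two molecules that moved freely are one unit at the saddle point, and that motion is now vibration. 210 of this class's steps give a median correction of +14.1 kcal/mol; their middle four fifths span +12.6 kcal/mol to +15.5 kcal/mol; the step told here lies inside that range. For a further step of the class: its electronic barrier plus 14.1 kcal/mol, margin 1.5 kcal/mol: enough in at least four of five counted steps. Checked on this step itself: 70.1 kcal/mol from the rule, 68.9 kcal/mol from the calculation, a distance of 1.2 kcal/mol, inside the margin.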